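The forecaster could see the drawing of the reaction, `CCC[C:9](=[O:4])[CH:3]=[C:5]=[O:1].C[C:2]#[CH:8]>>CCC[c:9]1[o:4][c:2](C)[cH:8][c:5](=[O:1])[cH:3]1`, and it knew which bonds change along the way. It could see no number from the calculation: no energy, no distance, no bond order. As drawn, from left to right, this step is a [4+2] cycloaddition of an alpha-oxoketene with an alkyne to a 4H-pyran-4-one. Partner A is `CCC[C:9](=[O:4])[CH:3]=[C:5]=[O:1]`, which bears O1, C3, O4, C5 and C9, and partner B is `[CH:8]#[C:2]C`, which bears C2 and C8.

Start with the drawing. In partner A, O4 is the carbonyl oxygen on C9, and C9 also carries the propyl chain. C3 links C9 to C5, the central ketene carbon, which carries O1. In partner B, C2 carries the methyl group and C8 carries the terminal hydrogen. The new bonds are O4-C2 and C5-C8. The product holds a six-membered ring.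

The forecaster reasoned that O1 would pull electron density away from C5, which would make C5 the electrophilic end of partner A. The methyl group on C2 should donate electron density, and C8 should then be the nucleophilic end of partner B. The forecaster concluded that C8 would approach C5 first, and that O4 would close onto C2 only later. It expected C5-C8 to be the tighter contact at the transition state and O4-C2 to be appreciably longer. Partner B should be reluctant because its triple bond is short and unpolarized. Partner A should be highly reactive, and the gain of the new ring should lower the barrier. The forecaster weighed these points and guessed a figure for the barrier above the complex. The step should be quite exothermic, and the second bond should be barely formed at the saddle point; the forecaster concluded that the transition state would sit early.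

Now the calculation, beginning with the carbon-carbon contact. The optimised saddle point has C5-C8 measuring 2.02 Å at the transition state, and the new ring ends with C5-C8 measuring 1.47 Å at the product end of the path. The blind forecast of 2.05 Å for C5-C8 at the transition state is 0.03 Å longer than the calculated value and counts as a hit. The carbon-oxygen contact comes next, with O4-C2 measuring 2.31 Å, and the ring ends with O4-C2 measuring 1.36 Å at the product end of the path. The blind forecast of 2.55 Å for O4-C2 at the transition state is 0.24 Å longer than the calculated value.

How far have the bonds come at that point? Bond orders are Wiberg bond orders in the IAO basis and charges are IAO charges, at B3LYP-D3(BJ)/def2-SVP. The new bonds show C5-C8 with a bond order of 0.37 at the transition state and O4-C2 with a bond order of 0.13. Within the partners, the same structure has C2-C8 with a bond order of 2.45, C3-C5 with a bond order of 1.44 and C9-C3 with a bond order of 1.21. C5-C8 stands at 35% of its change in bond order, and O4-C2 stands at 12% of its change in bond order. On average the two forming bonds stand at 24% of their change in bond order. The blind forecast that the transition state would be early holds: this is an early transition state.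

Which way does charge move between the two molecules? Partner B has given up 0.20 e of charge at the transition state, and partner A has taken up 0.20 e of charge at the transition state. Among the frontier orbitals, the gap from the HOMO of partner B to the LUMO of partner A at B3LYP-D3(BJ)/def2-SVP, 5.7 eV, is smaller than the gap from the HOMO of partner A to the LUMO of partner B at B3LYP-D3(BJ)/def2-SVP, 8.2 eV.

Then comes the price of the saddle point. What follows is electronic energy at ωB97M-V/def2-TZVP on geometries from B3LYP-D3(BJ)/def2-SVP in the gas phase wherever nothing else is named, with each barrier counted from the complex of the two partners. Bending each molecule into shape has its cost, and the electronic distortion energy of partner A at B3LYP-D3(BJ)/def2-SVP in the gas phase, 18.6 kcal/mol, is larger than that of partner B, 9.3 kcal/mol. Against that cost stands an electronic interaction energy of -15.7 kcal/mol between the two distorted partners at the transition state at B3LYP-D3(BJ)/def2-SVP in the gas phase. The 18.6 kcal/mol of electronic energy to distort partner A, the 9.3 kcal/mol of electronic energy to distort partner B and the electronic interaction energy of -15.7 kcal/mol between them add up to the barrier of 12.2 kcal/mol in electronic energy above the separated molecules at B3LYP-D3(BJ)/def2-SVP in the gas phase. For the whole step, the calculation has a reaction energy in electronic energy between the minima at the two ends of the path at ωB97M-V/def2-TZVP//B3LYP-D3(BJ)/def2-SVP in the gas phase that comes to -53.5 kcal/mol. The climb from the complex is a barrier in electronic energy above the complex of the two partners at ωB97M-V/def2-TZVP//B3LYP-D3(BJ)/def2-SVP in the gas phase that comes to 24.4 kcal/mol. The blind forecast of 22.0 kcal/mol for the barrier in electronic energy above the complex of the two partners at ωB97M-V/def2-TZVP//B3LYP-D3(BJ)/def2-SVP in the gas phase lies 2.4 kcal/mol under the calculated value.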